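Two bonds have to be made in `Fc1ccc([C:5]#[N+:2][O-:6])cc1.CO[C:3]#[C:9]C>>CO[c:3]1[c:5](-c2ccc(F)cc2)[n:2][o:6][c:9]1C`: C5-C3, between the nitrile carbon and one alkyne carbon, and O6-C9, between the oxide oxygen and the other alkyne carbon. As drawn, from left to right, this step is a 1,3-dipolar cycloaddition of a nitrile oxide to an alkyne. Every pair of atoms bonded in the reactants stays bonded in the product; the other changes are changes of bond order. C5-N2, a triple bond in `[O-:6][N+:2]#[C:5]c1ccc(F)cc1`, drops to a ring bond in `CO[c:3]1[c:5](-c2ccc(F)cc2)[n:2][o:6][c:9]1C`, and C3-C9, the triple bond of `CC#COC`, drops to a ring bond as well. N2-O6 is drawn as a single bond on both sides.

In the nitrile oxide, C5 is triply bonded to N2, which carries a formal positive charge, and N2 is singly bonded to O6, which carries a formal negative charge. C5 and O6 are thus the two ends of a three-atom unit, and each new bond joins one of these ends to one end of the alkyne. C5 bears a phenyl ring with a fluorine para to the point of attachment, while N2 and O6 carry no other group. On the alkyne, C3 bears a methoxy group through its oxygen and C9 bears a methyl group. The two ends of the alkyne therefore differ, and the product as drawn has one orientation: C5 is joined to the methoxy-bearing carbon, O6 to the methyl-bearing carbon.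

In the product, the atoms C5, N2, O6, C9 and C3 make up a five-membered ring, an isoxazole, in that order around the ring. The fluorinated phenyl ring stays on C5, which is bonded to N2 and C3 within the ring. The methoxy group stays on C3, which lies between C5 and C9, and the methyl group stays on C9, which is bonded to O6. Nothing leaves: every atom of the two reactants is found in the product. At the saddle point, the five reacting atoms form a ring of five atoms.

A bond's progress is the share made of its change in Wiberg bond order from end to end of the path; the energies, electronic, in the gas phase, at B3LYP-D3(BJ)/def2-SVP, count from the complex of the two partners. 18.7 kcal/mol up to the saddle point, -76.1 kcal/mol from end to end of the path. At the saddle point C5-C3 measures 2.23 Å (bond order 0.25) and O6-C9 measures 2.38 Å (bond order 0.18). There the two forming bonds have come 19% of their way on the mean; in its class, 118 steps computed alike, the median is 18% and eight of ten lie between 16% and 20%: this step lies at the upper edge of that span, within a point of its end. Cut in two at their median reaction energy, -76.2 kcal/mol, these steps part so: the more downhill half has its saddle points at a median of 17%, the other half at 19%: in this class the bonds have come less far at the saddle points of the more downhill steps; this step is of the less downhill half. Beside two other classes computed alike, from the most downhill on, each with its median reaction energy and the median of how far the bonds have come at its saddle points: this step's class, 118 steps: -76.2 kcal/mol, 18%; a 1,3-dipolar cycloaddition of an azide to an alkene, 434 steps: -21.0 kcal/mol, 35%; a cheletropic loss of carbon monoxide from a cyclic ketone to a diene, 333 steps: +28.4 kcal/mol, 58%. Within 2 points of the median of this step's class: there lie eight of ten or more of its steps, and so much a next step of the class has to allow for; less far the more downhill that next step is.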